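Question: how high is the barrier for the ring closure between `C=[N+]=[N-]` and `C=CN(C)C`, what does its transition state look like, and how close did a forecast made from the structures alone come?

The forecaster could see the two drawn molecules, the product `CN(C)[C@@H]1CCN=N1`, the bonds that change, and the level and medium that were asked for. It could see no energy, no length and no bond order. As drawn, the reaction is `[CH2:8]=[N+:4]=[N-:7].CN(C)[CH:9]=[CH2:6]>>CN(C)[C@H:9]1[N:7]=[N:4][CH2:8][CH2:6]1`. Partner A is `[CH2:8]=[N+:4]=[N-:7]`, which bears N4, N7 and C8, and partner B is `[CH2:6]=[CH:9]N(C)C`, which bears C6 and C9. C8-C6 forms and N7-C9 forms, and the product holds a ring of five atoms with the dimethylamino group on C9. In partner A the drawn formal charges are positive on N4 and negative on N7.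

The forecaster reasoned that the frontier orbitals of the two molecules would pair poorly. From that it expected a barrier above that of the same addition to an alkene of opposite electronic character. The forecaster argued that the dimethylamino group could stabilise positive charge on the carbon that carries it, and that this polarised character would take back part of the penalty. On the geometry, the forecaster pictured the methylene carbon of the diazo compound advancing on the terminal alkene carbon, and it reasoned that the carbon-carbon distance at the saddle point should be ordinary for a forming bond of that kind. The nitrogen-carbon contact was expected to be the longer of the two, since the forecaster thought that the charge-separated description would ask for bonding there only when the ring collapses. As to position, the forecaster judged that the energy released would pull the saddle point toward the reactants, but it thought that the orbital mismatch would keep it from getting there. Its guess for the position was therefore expected to be central.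

Now the geometry of the optimised saddle point, where the reacting atoms lie in a ring of five atoms. The carbon-carbon contact comes out as C8-C6 measuring 2.16 Å at the transition state, against C8-C6 measuring 1.53 Å at the product end of the path. The blind forecast of 2.20 Å for C8-C6 at the transition state came out 0.04 Å too long, which counts as a hit. The other new contact appears as N7-C9 measuring 2.49 Å, and the closed ring has N7-C9 measuring 1.51 Å at the product end of the path. On this distance, the blind forecast of 2.60 Å for N7-C9 at the transition state came out 0.11 Å too long, which counts as a hit.

How far have the bonds come at that point? A word on definitions: charges are IAO charges and bond orders are Wiberg bond orders in the IAO basis, at B3LYP-D3(BJ)/def2-SVP. The calculation finds that C8-C6 stands at 39% of its change in bond order at the transition state and that N7-C9 stands at 26% of its change in bond order. For the three bonds that were there from the start, the saddle point has a bond order of 1.50 for C6-C9, a bond order of 1.29 for C8-N4 and a bond order of 2.22 for N4-N7. For the pair of new bonds, the two forming bonds have made 32% of their change in bond order on average, and along the path the bonds change in one stage. As for where the saddle point lies, the blind forecast that the transition state would be central does not hold: this is an early transition state.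

The orbitals and the charge flow come next. Between the two molecules, the gap from the HOMO of partner B to the LUMO of partner A at B3LYP-D3(BJ)/def2-SVP, 3.9 eV, is smaller than the gap from the HOMO of partner A to the LUMO of partner B at B3LYP-D3(BJ)/def2-SVP, 7.2 eV. In keeping with that direction, partner B has given up 0.04 e of charge at the transition state.

What remains is the energy, and the convention is this: energies are given in electronic energy at ωB97M-V/def2-TZVP//B3LYP-D3(BJ)/def2-SVP in the gas phase, unless something else is named, and a barrier is counted from the separated molecules. The ring closure has a reaction energy of -35.5 kcal/mol in electronic energy between the separate, relaxed molecules of the two sides at ωB97M-V/def2-TZVP//B3LYP-D3(BJ)/def2-SVP in the gas phase. A continuum was tried as well: going from the gas phase to the SMD (solvation model based on density) continuum model of acetonitrile at B3LYP-D3(BJ)/def2-SVP, in electronic energy, moves the barrier, counted from the separated molecules, by 0.1 kcal/mol, which counts as about the same. Among the other functionals, the climb comes out as a 17.0 kcal/mol barrier in electronic energy above the separated molecules at PBE0-D3(BJ)/def2-TZVP//B3LYP-D3(BJ)/def2-SVP in the gas phase, or as a 21.8 kcal/mol barrier in electronic energy above the separated molecules at M06-2X/def2-TZVP//B3LYP-D3(BJ)/def2-SVP in the gas phase. The value that answers the question is a 20.5 kcal/mol barrier in electronic energy above the separated molecules at ωB97M-V/def2-TZVP//B3LYP-D3(BJ)/def2-SVP in the gas phase. The blind forecast of 17.0 kcal/mol for the barrier in electronic energy above the separated molecules at ωB97M-V/def2-TZVP//B3LYP-D3(BJ)/def2-SVP in the gas phase came out 3.5 kcal/mol too low.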